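What came to the forecaster's mind on seeing the structures of this step? The step as drawn is `S(C1N[C@@H](C=C(N=1)c1cc(OC)ccc1)c1cc2c(n[c:3]1[Cl:5])ccc(c2)Cl)CCC#N.c1[n-:1]ccc1>>c1c(OC)cccc1C1=C[C@@H](c2cc3cc(Cl)ccc3n[c:3]2-[n:1]2cccc2)NC(=N1)SCCC#N.[Cl-:5]`.

The change drawn is an attack of an anion at an aromatic carbon that carries a halogen.

In the reactants C3 carries Cl5 and sits in a six-membered ring, right beside the ring nitrogen. The negative charge of the pyrrolide stands on N1, in a five-membered ring. Between the two sides C3-N1 forms and C3-Cl5 breaks.

The forecaster thought of the pyrrolide as a weak nucleophile, with its charge spread over its ring. It reasoned that such a partner would gain little from attacking. The forecaster expected the ring nitrogen to take up some charge and so to help. It thought the large group on the neighbouring carbon would hinder the approach. It also argued that the naked anion would cling to the amine hydrogen of that group, and that this contact would have to be loosened for attack at C3. The forecaster judged that this cost would add to the barrier. From these reasons it guessed a figure for the barrier.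

The forecaster then turned to the bonds. It expected a weak nucleophile and a loosely held adduct to give a transition state with substantial bond formation at C3-N1. It expected C3-Cl5 to be stretched, with the chloride beginning to leave.

What can a calculation say to this?

A neural network potential named OrbMol v2 yielded the coordinates and energies. The scale is gas-phase free energy (298 K and 1 atm, low modes after Grimme), from the two partners' complex.

How high is the step? The calculation puts it at a 13.2 kcal/mol barrier. The blind guess of 22.0 kcal/mol for the barrier proved 8.8 kcal/mol too high. The start is one located arrangement of the partners, in one conformer, which need not be the lowest.

And the energy of the whole step? Here the calculation reports a reaction energy of -27.6 kcal/mol, between the path's two minima, the products lying together as one complex.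

Now the new bond. Wiberg bond orders and charges are those of GFN2-xTB. The optimised saddle point has a C3-N1 distance of 2.00 Å at the saddle. The forecast of 1.85 Å for C3-N1 turned out 0.15 Å too short. Its electrons are counted as a C3-N1 bond order of 0.39. For comparison there is C3-N1 measuring 1.42 Å in the path's last minimum.

The last question concerns the bond to chlorine. Beside C3-Cl5 measuring 1.75 Å at the path's reactant end stand a C3-Cl5 bond order of 0.88 in the transition state and C3-Cl5 measuring 1.80 Å at the saddle point. The forecast of 2.10 Å for C3-Cl5 came out 0.30 Å too long. The potential aims to copy ωB97M-V with def2-TZVPD. To match DFT on steps of this kind, the energy of the saddle point was lowered by three tenths of a kcal/mol.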